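The step turns on the bonds to be made and broken: across `C[C:9](=O)[O:8][CH2:2][CH:1](N)O>>C[C:9](=O)[CH:1](N)O.[O:8]=[CH2:2]`, C1-C9 forms, C1-C2 breaks and C9-O8 breaks. In this step a carbon-carbon bond forms, a carbon-carbon bond breaks, a carbon-oxygen bond breaks and a carbon-oxygen single bond becomes a double bond; the steps of its class, steps that start from one molecule, taken from two public data sets and computed anew, all share this pattern of bonds between the same elements. In the steps of one class the same bonds change and the same ones share an atom; the members have at most 10 non-hydrogen atoms. The reactant `C[C:9](=O)[O:8][CH2:2][CH:1](N)O` is a single open-chain ester. Its carbonyl carbon C9 bears a methyl group and a doubly bonded oxygen, and the ester oxygen O8 links C9 to the methylene carbon C2. C2 is joined to C1, which bears an amino group, a hydroxyl group and one hydrogen. The new bond C1-C9 joins the carbonyl carbon to the carbon bearing the amino and hydroxyl groups, and C2-O8 rises to a double bond. At the saddle point the reacting atoms C1, C2, O8 and C9 make up a ring of four atoms. One molecule gives two: the ketone `C[C:9](=O)[CH:1](N)O`, in which C1 now bears the acetyl group, and formaldehyde `[CH2:2]=[O:8]`, built from C2 and O8. Measured from the minimum at the reactant end of the path, the two barriers share one level, B3LYP-D3(BJ)/def2-SVP in the gas phase, which also gave geometries and harmonic frequencies; in this class one molecule passes through the saddle point. At absolute zero the vibrations still hold energy, the zero-point energy; its change up to the saddle point corrects the electronic barrier. In electronic energy the barrier is 97.0 kcal/mol, with zero-point energy 93.8 kcal/mol: this step's correction comes to -3.2 kcal/mol. Over 101 counted steps of the class: a median correction of -3.2 kcal/mol, -4.4 kcal/mol to -2.2 kcal/mol for four in five; this step's correction lies inside that range. The rule to carry over: electronic barrier less 3.2 kcal/mol gives the barrier with zero-point energy, within 1.2 kcal/mol for at least four in five counted steps. Checked on this step itself: 93.8 kcal/mol from the rule, 93.8 kcal/mol from the calculation, a distance of 0.0 kcal/mol, inside the margin.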